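Start from the drawing, with what sits on and next to the reacting atoms: `COC(=O)Oc1cc[c:8]([O:1][C:2](OC)=[S:7])cc1>>COC(=O)Oc1cc[c:8]([S:7][C:2](OC)=[O:1])cc1`. As drawn, from left to right, this step is a 1,3 shift of an aryl group from oxygen to sulfur in O-aryl thiono compounds.

Left side: a six-carbon benzene ring with two oxygen substituents para to each other. One of them is O1, bonded to ring carbon C8 and to C2. C8 has two ring carbons as neighbours, each with one hydrogen. C2 is a thiocarbonyl carbon: it has a double bond to S7, a single bond to O1 and a methoxy group, with no carbon directly on it. S7 is terminal here, bonded to C2 alone. The oxygen para to O1 belongs to a methyl carbonate group, whose carbonyl carbon bears a methoxy group of its own.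

Right side: an isomer of the left-hand molecule, a thiocarbonate with sulfur on the ring. S7 now bridges C8 and C2. O1 is the terminal carbonyl oxygen, bonded to C2 alone. This molecule has two carbonyl groups, the one at C2 and the one in the methyl carbonate group. Both molecules are neutral, with no formal charge anywhere in the drawing.

One bond forms, C8-S7, and one breaks, C8-O1. O1-C2 rises to a double bond. C2-S7 drops to a single bond.

The comparison is of electronic energies in the gas phase; a reaction energy is the difference between the reactant and the product, each at its lowest located minimum; the two levels differ in how the energy is computed, not in the structures: the geometries are those of B3LYP-D3(BJ)/def2-SVP. From M06-2X/def2-TZVP to ωB97M-V/def2-TZVP this step's reaction energy goes from -13.8 kcal/mol to -15.1 kcal/mol: the reaction energy shifts by -1.3 kcal/mol. Over 253 counted steps of this class, the shift has its median at -1.2 kcal/mol; -1.5 kcal/mol to -1.1 kcal/mol holds eight of ten; this step, one of those counted, lies inside that span. For a further step of this class, take 1.2 kcal/mol off the value at M06-2X/def2-TZVP, and the result estimates that step's reaction energy at ωB97M-V/def2-TZVP; 0.3 kcal/mol is the margin, that span's farthest reach from its median; the margin tells how well the one level can stand in for the other in this class, not how accurate either is. Applied to this step, the rule turns -13.8 kcal/mol into -15.0 kcal/mol (less 1.2 kcal/mol); the calculation at ωB97M-V/def2-TZVP has -15.1 kcal/mol; the two values lie 0.1 kcal/mol apart, inside the margin; if the 1.2 kcal/mol is left out, the gap comes to 1.3 kcal/mol.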